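The bonds at stake in `CC[n:7]1[n:8][c:5](C(F)F)[o:1][c:3]1=O>>CC[N-:7][N+:8]#[C:5]C(F)F.O=[C:3]=[O:1]` are C5-O1 and N7-C3: both break, and none forms between new partners. As drawn, from left to right, this step is a loss of carbon dioxide from a 1,3,4-oxadiazol-2(3H)-one to a nitrile imine.

What is the starting molecule? It is a five-membered ring built from N7, N8, C5, O1 and C3, with a double bond drawn between N8 and C5. An ethyl group stands on N7 and a difluoromethyl group on C5. C3 carries a carbonyl oxygen outside the ring, an atom that bears no label.

Which atoms leave the ring? The two breaking bonds flank C3-O1, and that pair of atoms departs as carbon dioxide, `O=[C:3]=[O:1]`. C3-O1 rises to a double bond.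

What is left behind? An open chain, `CC[N-:7][N+:8]#[C:5]C(F)F`, runs through N7, N8 and C5. C5-N8 is drawn there as a triple bond. C5 has two neighbours in this product, N8 and the carbon of the difluoromethyl group. N8 bears a formal positive charge. The formal negative charge stands on N7, the atom whose bond to C3 breaks.

A barrier is counted from the reactant at its lowest located minimum; the structures are the gas-phase ones throughout, and a solvent model is laid on them in single-point calculations; all barriers rest on electronic energies from B3LYP-D3(BJ)/def2-SVP. This step has a barrier of 57.9 kcal/mol in a conductor-like polarizable continuum model of acetonitrile and one of 58.5 kcal/mol in the SMD (solvation model based on density) continuum model of acetonitrile: a change of +0.6 kcal/mol. Across the 111 steps counted in this class, this change of model moves the barrier by +0.5 kcal/mol in the median; +0.2 kcal/mol to +0.8 kcal/mol covers eight of ten steps; this step is one of the counted; it lies within that span. Should a further step of the class come up, its barrier in the conductor-like model of acetonitrile plus 0.5 kcal/mol stands for the one in the SMD model of acetonitrile, plus or minus 0.3 kcal/mol, the span's greatest distance from the median; what the margin covers is the shift's spread among the counted steps, not a model's error; with 0.3 kcal/mol of margin on 0.5 kcal/mol, eight cases of ten share the sign of the shift, while its size runs from +0.2 kcal/mol to +0.8 kcal/mol. Carried out on this step, the rule gives 57.9 kcal/mol plus 0.5 kcal/mol, that is 58.4 kcal/mol, while the SMD model of acetonitrile gives 58.5 kcal/mol; the gap, 0.1 kcal/mol, lies inside the margin; had nothing been added, 0.6 kcal/mol would lie between the two. On the same geometries the more reliable ωB97M-V/def2-TZVP puts this step's gas-phase barrier 7.0 kcal/mol higher than B3LYP-D3(BJ)/def2-SVP does.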